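`C=C/[CH:1]=[N+:2](/C)[CH2-:9].C[C:8]#[CH:3]>>C=C[C@H:1]1[N:2](C)[CH2:9][C:8](C)=[CH:3]1`

`C[N+:2](=[CH2:1])[CH2-:9].C[C:8]#[CH:3]>>C[N:2]1[CH2:1][CH:3]=[C:8](C)[CH2:9]1`

The pair shown is made of two reactions of a single class: from left to right as drawn, a 1,3-dipolar cycloaddition of an azomethine ylide to an alkyne each time.

The single change between the two structures lies on C1: the vinyl member has a vinyl group there, the hydrogen member a hydrogen atom. On the left-hand side of each reaction stand two molecules, an azomethine ylide and propyne. In the ylide, N2 carries a methyl group, a positive formal charge and a double bond to C1, and C9 is a methylene end with a negative formal charge. In propyne, a triple bond joins C3 to C8, and C8 bears a methyl group. The right-hand side of each reaction is one uncharged molecule, a five-membered ring of C1, N2, C9, C8 and C3. It has two bonds that the left-hand side lacks: C1-C3 and C9-C8. The C1-N2 double bond drops to a single bond, and C3-C8 drops to a double bond. On both sides the changed group stands directly on C1, an atom whose bonds change; on the right-hand side C1 is a ring atom bonded to N2 and C3.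

Lower means further towards the negative; at 1.0 kcal/mol or less apart, two reaction energies are too close to call; one definition serves both members: right-hand side less left-hand side, taken between the separate, relaxed molecules of the two sides; gas phase and electronic energy are common to the four reaction energies; the same structures, those optimised at B3LYP-D3(BJ)/def2-SVP, are used at both levels.

At B3LYP-D3(BJ)/def2-SVP, -76.1 kcal/mol is computed as the reaction energy of the vinyl member, -84.8 kcal/mol as that of the hydrogen member; the hydrogen member's reaction energy is the lower of the two, by 8.7 kcal/mol.

The vinyl member has a reaction energy of -81.1 kcal/mol at ωB97M-V/def2-TZVP, the hydrogen member one of -86.0 kcal/mol: the hydrogen member is lower in reaction energy by 4.9 kcal/mol.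

On paper, the hydrogen member's reaction forwards and the vinyl member's backwards add up to an exchange, whose energy is the hydrogen member's reaction energy less the vinyl member's.

As the level changes, the vinyl member's reaction energy shifts by -5.0 kcal/mol, the hydrogen member's by -1.2 kcal/mol; that takes the difference from -8.7 kcal/mol to -4.9 kcal/mol: a change of 3.8 kcal/mol.

For 545 pairs from 374 reactions of the class, by size, reaction energies shift by 3.6 kcal/mol in the median and differences change by 0.8 kcal/mol; eight in ten differences change by no more than 1.9 kcal/mol; of 468 pairs with a lower member at B3LYP-D3(BJ)/def2-SVP, that member is still the lower at ωB97M-V/def2-TZVP in 447, the other one in none, and the call is too close in 21; this pair is part of that count.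

In the case of one more pair from this class, take the difference as it stands at B3LYP-D3(BJ)/def2-SVP and use that value at ωB97M-V/def2-TZVP: eight pairs out of ten stay within 1.9 kcal/mol; in 447 of the 468 ranked pairs the lower member stays the same; one reaction energy alone shifts by 3.6 kcal/mol in the median, at least double the 0.8 kcal/mol of a difference; the counts compare one setting with the other and give no verdict on either level.

The rule, applied to this pair, misses by 3.8 kcal/mol, outside the 1.9 kcal/mol allowed; the ranking is the same both times: the hydrogen member lies lower at B3LYP-D3(BJ)/def2-SVP and at ωB97M-V/def2-TZVP.

How often such an estimate holds was counted on some computed cases of the class; for further cases it may hold less often.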